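Take the step as drawn, `CO[C:6](=[CH2:9])[CH-:2][N+:5](C(F)F)=[CH2:3]>>CO[C:6]1=[CH:2][N:5](C(F)F)[CH2:3][CH2:9]1`. A methoxy group sits on C6, next to the methylene end C9, and a difluoromethyl group sits on the positively charged N5, next to the methylene end C3. Between C6 and N5 stands C2, which carries one hydrogen and the formal negative charge.

The step drawn here, read from left to right, is a 1,5-electrocyclisation of a C-vinyl azomethine ylide.

Which bonds have to change? One bond forms: C3-C9 joins the two methylene ends. The product holds a five-membered ring. In the drawing, C2-C6 rises to a double bond, while N5-C3 and C6-C9 each drop to a single bond. How long is the new bond at the transition state, and how far has it come?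

For the answer, a word on the measures used: the bond orders are of Wiberg's kind, in the IAO basis and the charges are IAO charges, at B3LYP-D3(BJ)/def2-SVP. The optimised saddle point, which has a single imaginary frequency of 317i cm-1, shows C3-C9 measuring 2.56 Å at the transition state, and the path closes with C3-C9 measuring 1.54 Å at the product end of the path. The new link there has a bond order of 0.39 for C3-C9 at the transition state. C3-C9 has made 27% of its change in bond order. The saddle point is early.

What of the three bonds that change their order alongside it? The calculation gives a bond order of 1.39 for C2-C6 at the transition state, a bond order of 1.30 for N5-C3 and a bond order of 1.43 for C6-C9. The path has a single stage.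

Which of the two methylene ends changes its charge on the way to the saddle point? One finds -0.32 e on C3 at the reactant end of the path beside -0.25 e on C3 at the transition state. For the other end, the values are -0.38 e on C9 at the reactant end of the path beside -0.38 e on C9 at the transition state.

How high is the climb, and where does the step end? For the energies, the level is PBE0-D3(BJ)/def2-TZVP//B3LYP-D3(BJ)/def2-SVP in the gas phase, the energies are given in free energy (low modes after Grimme, 1 atm) and a barrier is counted from the reactant at its lowest located minimum, unless something else is named. Ring closure has to pass a 9.6 kcal/mol barrier at PBE0-D3(BJ)/def2-TZVP//B3LYP-D3(BJ)/def2-SVP in the gas phase, in free energy (low modes after Grimme, 1 atm), above the reactant at its lowest located minimum. The finished ring comes with a reaction energy of -46.5 kcal/mol at PBE0-D3(BJ)/def2-TZVP//B3LYP-D3(BJ)/def2-SVP in the gas phase, in free energy (low modes after Grimme, 1 atm), between the reactant and the product, each at its lowest located minimum.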